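`COC(=O)C[N:8]=[N+:2]=[N-:1].c1coc(C[C:9]#[CH:7])n1`

I have two bonds to make, N8-C7 and N1-C9, in `COC(=O)C[N:8]=[N+:2]=[N-:1].c1coc(C[C:9]#[CH:7])n1>>COC(=O)C[n:8]1[n:2][n:1][c:9](Cc2ncco2)[cH:7]1`. The step drawn here, read from left to right, is a 1,3-dipolar cycloaddition of an azide to an alkyne.

I take the left side apart. In the azide, N8 is the nitrogen that carries the carbon arm. That arm is one methylene and then a methyl ester group. N2 stands in the middle of the three nitrogens and has the formal plus charge. N1 is the outer nitrogen and has the formal minus charge. In the alkyne, C7 is the terminal carbon and bears the one hydrogen. C9 is the inner carbon of the triple bond and bears a methylene. That methylene leads to a five-membered ring with one oxygen and one nitrogen.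

Now the right side. It holds a new five-membered ring with three nitrogens and two carbons in it. N8 is bonded to C7 there, and N1 is bonded to C9. N2 sits between N8 and N1. C7 keeps its hydrogen. C9 keeps its methylene. The ester arm stays on N8. The ring with the oxygen stays as drawn. No bond drawn on the left has to break outright.

Now the path, and my terms for it. Energies are given in electronic energy at B3LYP-D3(BJ)/def2-SVP in the gas phase and a barrier is counted from the complex of the two partners, unless something else is named. By bond order is meant the Wiberg bond order in the IAO basis, by charge the IAO charge.

The atoms I watch are N8 and C7, and N1 and C9. At 3% of the stretch of the path in which the bonds change, the electronic energy at B3LYP-D3(BJ)/def2-SVP in the gas phase is 17.0 kcal/mol above the complex of the two partners, with N8-C7 at 2.45 Å (bond order 0.08), N1-C9 at 2.52 Å (0.07).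

Where does the transition state lie? 29% of the stretch of the path in which the bonds change lies before the transition state.

How high is the climb to it? The computed climb is a barrier of 22.4 kcal/mol in electronic energy above the complex of the two partners at B3LYP-D3(BJ)/def2-SVP in the gas phase. Beside it the calculation gives a barrier of 24.5 kcal/mol in electronic energy above the complex of the two partners at ωB97M-V/def2-TZVP//B3LYP-D3(BJ)/def2-SVP in the gas phase.

How far have the two forming bonds come at that saddle point? Early or late is judged here by the bond orders: on average the two forming bonds have come 22% of their way at the transition state (early under 40%, late over 60%), which makes it early; the place on the way, in per cent of the stretch, is a second measure. Along the path the bonds change in one stage.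

I turn again to N8-C7 and N1-C9. At 97% of the stretch of the path in which the bonds change, the electronic energy at B3LYP-D3(BJ)/def2-SVP in the gas phase is 46.2 kcal/mol below the complex of the two partners, with N8-C7 at 1.45 Å (bond order 1.16), N1-C9 at 1.41 Å (1.24). The path goes on beyond the point at 97% of that stretch: the energy there is still 21.4 kcal/mol above the minimum at the product end of the path. The step has a reaction energy of -67.6 kcal/mol in electronic energy between the minima at the two ends of the path at B3LYP-D3(BJ)/def2-SVP in the gas phase.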